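Study note for later, the step as drawn: `OC(c1cn(C(C)(C)C)[c:8]2[cH:9][c:7](N3CC[C@@H](C3)N)c(F)cc2c1=O)=O.[CH3:4]>>C1=C(C(C2=CC(=[C:7](N3C[C@@H](N)CC3)[C@@H:9]([CH3:4])[C:8]2N1C(C)(C)C)F)=O)C(O)=O`.

The forecaster thought of this as a methyl radical adding to a ring carbon that bears hydrogen, with C9 becoming a tetrahedral centre. In kind, the step is an attack of a small carbon radical on a ring carbon of a six-membered aromatic ring. C9 carries a hydrogen and stands between C7, which bears the pyrrolidine nitrogen, and C8, which bears the ring nitrogen. In the product C9 holds the hydrogen and the new methyl group, and the bond drawn as forming is C9-C4.

The forecaster reasoned from a plain benzene ring taking a methyl radical. It reasoned that giving up the aromatic benzo ring would be the main cost and that the new bond would repay part of it. The spin was expected to spread mainly onto C8 and C7 and on into the extended system. At C8 the forecaster expected help from the neighbouring nitrogen lone pair and, mistakenly, from conjugation towards the carbonyl group, which is attached meta to C9 and is only cross-conjugated with the radical. That spread, in the forecaster's view, should help the barrier. The forecaster judged that the tert-butyl group and the pyrrolidine ring would cost little, since the methyl radical would approach from above the ring. It thought that the electron-rich position would count slightly against a mildly nucleophilic radical. The forecaster concluded that the barrier would be somewhat below the benzene case and that the transition state would be early, with C9-C4 slightly longer than in that case.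

Now for the calculation: counting starts at the separate molecules, with gas-phase electronic energy. The origin of both energies and geometries is OrbMol v2, which is a neural network potential.

The step costs a barrier of 7.3 kcal/mol. The blind guess of 8.0 kcal/mol for the barrier was 0.7 kcal/mol too high. For the whole step there is a reaction energy of -17.8 kcal/mol, between the separated, relaxed molecules of both sides. A single initial conformer lies behind the barrier.

On to the geometry. For the two ring bonds at C9, the calculation yields a C9-C8 distance of 1.40 Å at the reactant end and C7-C9 at 1.39 Å at the reactant end. Next come C9-C8 at 1.43 Å in the transition state and C7-C9 at 1.42 Å at the saddle point. Then come C9-C8 at 1.51 Å at the product end of the path and C7-C9 at 1.51 Å at the product end. The methyl carbon sits with a C9-C4 separation of 1.55 Å at the path's end. That leaves the forming bond, with C9-C4 of length 2.18 Å at the saddle point. The guess of 2.32 Å for C9-C4 came out 0.14 Å too long. The potential approximates ωB97M-V/def2-TZVPD. A shift fitted to DFT on steps of this kind raised the energy of the separated reactants by four tenths of a kcal/mol.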